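Which bonds change in `C[C:5](=[O:2])[C:3](C1CCC1)=[C:4]=[O:6].[CH2:10]=[O:7]>>C[C:5]1=[C:3](C2CCC2)[C:4](=[O:6])[O:7][CH2:10][O:2]1`, and what barrier does this step have?

The step drawn here, read from left to right, is a [4+2] cycloaddition of an alpha-oxoketene with a carbonyl compound to a 1,3-dioxin-4-one.

The bonds to be made are O2-C10 and C4-O7, and no bond breaks outright. The ketene `C[C:5](=[O:2])[C:3](=[C:4]=[O:6])C1CCC1` has C4 as its ketene carbon, double-bonded to C3 and to O6. C3 bears a cyclobutyl group and the acetyl carbon C5, which carries a methyl group and a double bond to O2. The partner `[CH2:10]=[O:7]` is formaldehyde, with C10 as its methylene end and O7 as its oxygen. O2-C10 joins the acetyl oxygen to that methylene carbon, and C4-O7 joins the ketene carbon to the formaldehyde oxygen. C10-O7 drops to a single bond, as do O2-C5 and C3-C4, and C5-C3 rises to a double bond. The product `C[C:5]1=[C:3](C2CCC2)[C:4](=[O:6])[O:7][CH2:10][O:2]1` has a six-membered ring of O2, C5, C3, C4, O7 and C10. In that ring, C4 is an ester carbon bonded to O6 and O7, and C10 is a methylene carbon between two oxygens.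

Every barrier here is an electronic energy at B3LYP-D3(BJ)/def2-SVP; a solvent model enters by single points alone, on the geometries optimised in the gas phase; every barrier is taken from the separated molecules. This step's barrier stands at 2.6 kcal/mol in the gas phase and at 3.8 kcal/mol in a conductor-like polarizable continuum model of toluene, and the shift is +1.2 kcal/mol. Looking at all 86 counted steps of this class, the shift of the barrier has +1.4 kcal/mol as its median and +0.6 kcal/mol to +1.8 kcal/mol as the span of eight in ten; this step, itself counted, lies within that span. Should a further step of the class come up, the estimate of the barrier in the conductor-like model of toluene is the value in the gas phase plus 1.4 kcal/mol; that estimate has a margin of 0.8 kcal/mol, the farthest that the span runs from its median; no error of a continuum model is in that margin, only the spread of the shift; with 0.8 kcal/mol of margin on 1.4 kcal/mol, eight cases of ten share the sign of the shift, while its size runs from +0.6 kcal/mol to +1.8 kcal/mol. Taking this step as the case, 2.6 kcal/mol plus 1.4 kcal/mol is 4.0 kcal/mol; the barrier computed in the conductor-like model of toluene is 3.8 kcal/mol, and that leaves 0.2 kcal/mol, inside the margin; had nothing been added, 1.2 kcal/mol would lie between the two.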